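`C[N+:7]([C-:2](Oc1ccccc1)[CH:4]=[CH2:6])=[CH2:5]`

A phenoxy group and a vinyl group sit on the carbon C2 of the reactant, and a methyl group sits on the neighbouring nitrogen N7, in the reaction `C[N+:7]([C-:2](Oc1ccccc1)[CH:4]=[CH2:6])=[CH2:5]>>C[N:7]1[C:2](Oc2ccccc2)=[CH:4][CH2:6][CH2:5]1`. The step drawn here, read from left to right, is a 1,5-electrocyclisation of a C-vinyl azomethine ylide.

The open chain of the reactant, `[CH2:6]=[CH:4][C-:2](Oc1ccccc1)[N+:7](=[CH2:5])C`, runs through C5, N7, C2, C4 and C6. N7 carries the formal positive charge and is joined by a double bond to C5, a methylene end with two hydrogens. C2 carries the formal negative charge and has three single bonds: to N7, to C4 and to the oxygen of the phenoxy group. C4 bears one hydrogen and is joined by a double bond to C6, the second methylene end. The phenyl ring stands on the oxygen, away from the chain atoms, and none of its bonds changes. The bond from N7 to its methyl group also stays as drawn, and no hydrogen changes its atom.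

The two methylene ends, C5 and C6, are the atoms that meet. C5-C6 forms as a new carbon-carbon single bond. N7-C5 drops to a single bond, and C4-C6 drops to a single bond. C2-C4 rises to a double bond. The product, `C[N:7]1[CH2:5][CH2:6][CH:4]=[C:2]1Oc1ccccc1`, is neutral and holds a new five-membered ring containing one nitrogen. Its one ring double bond joins C2, which bears the phenoxy group, to C4, which bears one hydrogen, and C5 and C6 are now neighbouring ring methylene units.

Counted from the reactant at its lowest located minimum: electronic energies, gas phase, geometries from B3LYP-D3(BJ)/def2-SVP throughout. At B3LYP/def2-SVP this step's barrier is 11.6 kcal/mol, at B3LYP-D3(BJ)/def2-SVP 11.7 kcal/mol: a move by +0.1 kcal/mol. The 93 steps of its class computed alike show -0.5 kcal/mol in the median for that change, eight of ten between -1.0 kcal/mol and +0.1 kcal/mol: this step lies at the upper edge of that span. A small median move, -0.5 kcal/mol: what counts on a next step of this class computed alike is the allowance, 0.6 kcal/mol around the barrier at B3LYP/def2-SVP with the median added: it held in eight of ten or more of these steps. For this step too the sum came within the allowance: 11.1 kcal/mol, 0.6 kcal/mol from its barrier at B3LYP-D3(BJ)/def2-SVP; without the median added the miss is 0.1 kcal/mol; this step is one of the 93 steps counted.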